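Start with the bonds in this step, `CC[C:5](=[O:7])[C@@:1](OC)([O-:3])[CH2:2]OC>>CC[C@@:5]([O-:7])([C:1](OC)=[O:3])[CH2:2]OC`: C2-C5 forms and C1-C2 breaks. As drawn, from left to right, this step is a 1,2-shift of a carbon group in the alkoxide adduct of an aliphatic 1,2-diketone, the migration step of the benzilic ester rearrangement.

Now read the neighbours off the drawing. C1 bears a methoxy group and O3, which carries the negative charge in the reactant. C5 is the carbonyl carbon, double-bonded to O7; it bears an ethyl group and is joined to C1. C2 is a methylene carbon with its own methoxy group, and this is the atom that changes partners. On the product side, O3-C1 rises to a double bond, C5-O7 drops to a single bond, and the negative charge stands on O7.

What do you ask next? How long are the two bonds at the saddle point, which of them has come further, and what charge does C2 carry on its way from C1 to C5?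

Take the lengths. You begin with a C1-C2 distance of 1.56 Å at the reactant end of the path, and the product has a C2-C5 distance of 1.57 Å at the product end of the path. Between these two ends, the transition state shows 2.26 Å for C2-C5 and 2.10 Å for C1-C2 at the transition state.

To compare progress, you need a measure. By bond order is meant the Wiberg bond order in the IAO basis, by charge the IAO charge. At the saddle point you find a bond order of 0.24 for C2-C5 at the transition state and a bond order of 0.39 for C1-C2. How far has each bond come? C2-C5 has made 26% of its change in bond order, and C1-C2 has made 59% of its change in bond order. Which one is in front? C1-C2 is further along than C2-C5 at the transition state.

And the two carbon-oxygen bonds? The calculation has a bond order of 1.42 for O3-C1 at the transition state and a bond order of 1.51 for C5-O7.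

What about C2 itself, the atom in transit? You start from C2 with a charge of -0.07 e at the reactant end of the path and meet C2 with a charge of -0.17 e at the transition state.

Where does this saddle point lie between reactant and product? This is a central transition state, with a synchronicity of 0.61 at the transition state. On average the two forming and breaking bonds stand at 42% of their change in bond order at the transition state. How does the path run? Along the path the bonds change in one stage.

Now, how high is the climb? For the energies, unless the sentence names something else, read every energy as electronic energy at B3LYP-D3(BJ)/ma-def2-SVP (with p functions on hydrogen) in a conductor-like polarizable continuum model of water and every barrier as measured from the minimum at the reactant end of the path; the geometries were optimised in that medium too. The calculation gives a barrier of 15.9 kcal/mol in electronic energy above the minimum at the reactant end of the path at B3LYP-D3(BJ)/ma-def2-SVP (with p functions on hydrogen) in a conductor-like polarizable continuum model of water. And where does the step end? It closes with a -8.7 kcal/mol reaction energy in electronic energy between the minima at the two ends of the path at B3LYP-D3(BJ)/ma-def2-SVP (with p functions on hydrogen) in a conductor-like polarizable continuum model of water.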